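Look first at a ring of five atoms, the ring in which the bonds change. Three of its atoms come from `COC(=O)[C:2](C)=[N+:9]=[N-:1]`: C2, which carries the ester group and a methyl group, then N9, then the end nitrogen N1. The other two come from `CO[C:4]#[C:8]C`: C4, which carries the methoxy group, and C8, which carries a methyl group, joined to each other by a triple bond.

What has to happen for that ring to close? C2 needs a new bond to one carbon of the triple bond, and N1 needs a new bond to the other. You can pair them in two ways, and the drawn structures allow both.

Here is one way, the methoxy-bearing carbon at carbon path: `COC(=O)[C:2](C)=[N+:9]=[N-:1].CO[C:4]#[C:8]C>>COC(=O)[C@:2]1(C)[N:9]=[N:1][C:8](C)=[C:4]1OC`. C2-C4 forms and N1-C8 forms, and you get `COC(=O)[C@:2]1(C)[N:9]=[N:1][C:8](C)=[C:4]1OC`, where the methoxy group stands on the ring carbon bonded to C2. The other way, the methoxy-bearing carbon at nitrogen path, is this: `COC(=O)[C:2](C)=[N+:9]=[N-:1].CO[C:4]#[C:8]C>>COC(=O)[C@@:2]1(C)[N:9]=[N:1][C:4](OC)=[C:8]1C`. C2-C8 forms and N1-C4 forms, and you get `COC(=O)[C@@:2]1(C)[N:9]=[N:1][C:4](OC)=[C:8]1C`, where the methoxy group stands on the ring carbon bonded to N1. In each case two bonds form, C2-N9 drops to a single bond, and the triple bond between C4 and C8 becomes a double bond. The atoms are shared; the partners differ.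

What is open, then? Which pairing comes to the smaller barrier? How long are the new bonds at each transition state? And what sets the two transition states apart?

Go to the geometries now. On both paths the reacting atoms form the ring of five at the transition state, with the ester carbonyl group s-trans to the C2-N9 double bond. Take the pairing of C2 with C4. The optimised structure has C2-C4 at 2.22 Å and N1-C8 at 2.32 Å at the transition state of the methoxy-bearing carbon at carbon path. Now take the pairing of C2 with C8. Its optimised structure shows C2-C8 at 2.34 Å and N1-C4 at 2.28 Å at the transition state of the methoxy-bearing carbon at nitrogen path.

You have the geometries, and the energies come next. What follows is electronic energy at ωB97M-V/def2-TZVP on geometries from B3LYP-D3(BJ)/def2-SVP in the gas phase, with each barrier counted from the separated molecules, wherever nothing else is named. How high are the two barriers? Going from the methoxy-bearing carbon at carbon path to the methoxy-bearing carbon at nitrogen path raises the barrier in electronic energy above the separated molecules at ωB97M-V/def2-TZVP//B3LYP-D3(BJ)/def2-SVP in the gas phase by 2.9 kcal/mol, from 17.5 kcal/mol to 20.4 kcal/mol. Now the verdict: the methoxy-bearing carbon at carbon path is favoured over the methoxy-bearing carbon at nitrogen path, of the paths computed.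

What sets the two transition states apart? For that you need charges and the progress of the bonds. Charges are IAO charges and bond orders are Wiberg bond orders in the IAO basis, at B3LYP-D3(BJ)/def2-SVP. Begin with C2, the atom that meets a carbon on both paths. The charge on C2 at the transition state of the methoxy-bearing carbon at carbon path, -0.02 e, and that at the transition state of the methoxy-bearing carbon at nitrogen path, -0.01 e, are about the same. Now turn to the atoms whose partners differ. In the pairing of C2 with C4, the calculation has -0.07 e on N1 at the transition state of the methoxy-bearing carbon at carbon path, 0.09 e on C4 and -0.15 e on C8. The pairing of C2 with C8 shows -0.09 e on N1 at the transition state of the methoxy-bearing carbon at nitrogen path, -0.14 e on C8 and 0.08 e on C4.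

Which of the two new bonds has come further in the pairing of C2 with C8? C2-C8 and N1-C4 are about equally far along at the transition state of the methoxy-bearing carbon at nitrogen path. And where on the path do the two saddle points stand? The transition state is early in both paths.

How do the two products compare? The reaction energy in electronic energy between the separate, relaxed molecules of the two sides at ωB97M-V/def2-TZVP//B3LYP-D3(BJ)/def2-SVP in the gas phase on the methoxy-bearing carbon at carbon path, -57.2 kcal/mol, is higher than that on the methoxy-bearing carbon at nitrogen path, -59.6 kcal/mol. And what does the method behind the geometries give for the barriers? The barrier in electronic energy above the separated molecules at B3LYP-D3(BJ)/def2-SVP in the gas phase on the methoxy-bearing carbon at nitrogen path, 15.6 kcal/mol, is higher than that on the methoxy-bearing carbon at carbon path, 14.1 kcal/mol.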